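`N#C/[CH:6]=[CH:1]/[CH:9]=[CH2:4].c1csc([CH:8]=[O:7])c1`

The cyano group sits on C6, one end of the diene `[CH2:4]=[CH:9]/[CH:1]=[CH:6]/C#N`, and the other end, C4, is a bare methylene. The aldehyde `[O:7]=[CH:8]c1cccs1` has the thiophene ring on C8, and O7 is its carbonyl oxygen. C4-C8 and C6-O7 are the two new bonds. C9-C1 rises to a double bond, while C4-C9, C1-C6 and C8-O7 each drop to a single bond. The product `N#C[C@H]1C=CC[C@H](c2cccs2)O1` is a six-membered ring holding one oxygen, with the cyano group and the thiophene ring on the two carbons next to that oxygen. At the transition state the reacting atoms form a ring of six atoms, and the path is exo.

From these structures alone the forecaster judged the pairing mismatched. It reasoned that the cyano group would draw density from the diene and weaken its donation into the carbonyl. The forecaster judged the carbonyl a poor partner without acid or metal activation. It thought the thienyl group would weaken the key interaction further. The forecaster expected further costs from bringing the diene into its reactive shape and from distorting the reacting centres. The forecaster reasoned that turning a carbon-carbon pi bond and a carbon-oxygen pi bond into two new single bonds should release energy. It expected the strong carbonyl pi bond to give some of that back, along with the conjugation lost at the cyano and thienyl groups.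

Before any number: the level is ωB97M-V/def2-TZVP//B3LYP-D3(BJ)/def2-SVP in the gas phase and the energies are given in electronic energy, unless something else is named; a barrier is counted from the separated molecules. The calculation gives a barrier of 31.2 kcal/mol in electronic energy above the separated molecules at ωB97M-V/def2-TZVP//B3LYP-D3(BJ)/def2-SVP in the gas phase. On this climb, the blind forecast of 31.0 kcal/mol for the barrier in electronic energy above the separated molecules at ωB97M-V/def2-TZVP//B3LYP-D3(BJ)/def2-SVP in the gas phase was 0.2 kcal/mol too low, which counts as a hit. For the whole step, the two sides are separated by a reaction energy in electronic energy between the separate, relaxed molecules of the two sides at ωB97M-V/def2-TZVP//B3LYP-D3(BJ)/def2-SVP in the gas phase that comes to -18.9 kcal/mol. The blind forecast of -16.0 kcal/mol for the reaction energy in electronic energy between the separate, relaxed molecules of the two sides at ωB97M-V/def2-TZVP//B3LYP-D3(BJ)/def2-SVP in the gas phase was 2.9 kcal/mol too high.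

Now the ladder of energy kinds for the same saddle point. Zero-point vibrations come next, with a barrier of 32.9 kcal/mol in electronic energy with zero-point energy above the separated molecules at ωB97M-V/def2-TZVP//B3LYP-D3(BJ)/def2-SVP in the gas phase. Enthalpy is the next rung, at a barrier of 31.9 kcal/mol in enthalpy above the separated molecules at ωB97M-V/def2-TZVP//B3LYP-D3(BJ)/def2-SVP in the gas phase. The harmonic treatment brings a barrier of 46.2 kcal/mol in free energy (harmonic, 1 atm) above the separated molecules at ωB97M-V/def2-TZVP//B3LYP-D3(BJ)/def2-SVP in the gas phase. Treating the low modes after Grimme brings a barrier of 47.0 kcal/mol in free energy (low modes after Grimme, 1 atm) above the separated molecules at ωB97M-V/def2-TZVP//B3LYP-D3(BJ)/def2-SVP in the gas phase. A standard state says at which pressure or concentration each molecule is counted when a free energy is quoted, and for dissolved species the usual choice is a fixed concentration rather than a fixed pressure. On that footing the harmonic treatment stands at a barrier of 44.3 kcal/mol in free energy (harmonic, 1 M) above the separated molecules at ωB97M-V/def2-TZVP//B3LYP-D3(BJ)/def2-SVP in the gas phase. The Grimme treatment there comes to a barrier of 45.1 kcal/mol in free energy (low modes after Grimme, 1 M) above the separated molecules at ωB97M-V/def2-TZVP//B3LYP-D3(BJ)/def2-SVP in the gas phase.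

Last question for these notes: where does the count start? The two molecules also form a complex, and that zero gives a barrier of 33.8 kcal/mol in electronic energy above the complex of the two partners at ωB97M-V/def2-TZVP//B3LYP-D3(BJ)/def2-SVP in the gas phase. From the same complex, the Grimme treatment comes to a barrier of 37.0 kcal/mol in free energy (low modes after Grimme, 1 atm) above the complex of the two partners at ωB97M-V/def2-TZVP//B3LYP-D3(BJ)/def2-SVP in the gas phase.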